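`C[C:8]1=[N:7][C:4](=O)[CH:6](C)[N:5]=[CH:9]1`

Six atoms carry every change of this step: C4, C6, N5, C9, C8 and N7, and at the saddle point these reacting atoms form a ring of six. The starting compound `C[C:8]1=[N:7][C:4](=O)[CH:6](C)[N:5]=[CH:9]1` is itself cyclic, with the carbonyl carbon C4 joined to N7 on one side and to the methyl-bearing C6 on the other. The product `C/[C:8]([N:7]=[C:4]=O)=[CH:9]/[N:5]=[CH:6]\C` is an open chain that ends in an isocyanate group at N7.

Reading the two structures against each other gives the bookkeeping. C6-C4 breaks, and this is the only bond that is lost. C6-N5 rises to a double bond, while C9-N5 drops to a single bond. C8-C9 rises to a double bond, C8-N7 drops to a single bond, and C4-N7 rises to a double bond. No bond forms between atoms that were unconnected; three electron pairs move round the ring by one position each as the ring opens.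

The geometries of the saddle point and of the minima on both sides were optimised at B3LYP-D3(BJ)/def2-SVP in the gas phase; the two other levels are single points on those structures. How high is the barrier for this ring opening, and how does the number differ when the energy is evaluated anew at each of the other levels?

As a convention for what comes next, energies are given in electronic energy at B3LYP-D3(BJ)/def2-SVP in the gas phase, unless something else is named, and a barrier is counted from the minimum at the reactant end of the path.

The shifts come before the barriers. For the M06-2X level, going from B3LYP-D3(BJ)/def2-SVP to M06-2X/def2-TZVP//B3LYP-D3(BJ)/def2-SVP, in electronic energy in the gas phase, raises the barrier, counted from the minimum at the reactant end of the path, by 4.8 kcal/mol. For the remaining level, going from B3LYP-D3(BJ)/def2-SVP to ωB97M-V/def2-TZVP//B3LYP-D3(BJ)/def2-SVP, in electronic energy in the gas phase, raises the barrier, counted from the minimum at the reactant end of the path, by 7.4 kcal/mol.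

The absolute values stand in the same sequence of levels: with the saddle point and the minima on both sides kept as optimised at B3LYP-D3(BJ)/def2-SVP, the barrier in electronic energy above the minimum at the reactant end of the path in the gas phase comes to 30.2 kcal/mol at B3LYP-D3(BJ)/def2-SVP, 34.9 kcal/mol at M06-2X/def2-TZVP and 37.6 kcal/mol at ωB97M-V/def2-TZVP.

What does the ring opening cost or return between its two minima? The geometry's own level yields a reaction energy of 0.5 kcal/mol in electronic energy between the minima at the two ends of the path at B3LYP-D3(BJ)/def2-SVP in the gas phase. The next single point has a reaction energy of 1.7 kcal/mol in electronic energy between the minima at the two ends of the path at M06-2X/def2-TZVP//B3LYP-D3(BJ)/def2-SVP in the gas phase. The remaining single point comes out with a reaction energy of 5.7 kcal/mol in electronic energy between the minima at the two ends of the path at ωB97M-V/def2-TZVP//B3LYP-D3(BJ)/def2-SVP in the gas phase.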